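In `Br[C:3]([CH:2]=[CH2:7])=[CH2:1].COC(=O)C[CH:5]=[O:6]>>COC(=O)C[C@H:5]1[CH2:1][C:3](Br)=[CH:2][CH2:7][O:6]1`, two bonds have to be made: C1-C5 forms and C7-O6 forms. In the same step C1-C3 drops to a single bond, C2-C7 drops to a single bond and C5-O6 drops to a single bond, while C3-C2 rises to a double bond. The atoms C5, C1, C3, C2, C7 and O6 then stand in a ring of six atoms, with the bromine on C3 and the ester side chain on C5. The step drawn here, read from left to right, is a hetero-Diels-Alder reaction of a diene with a heterodienophile.

How high is the barrier of this step, and what does that height refer to? Energies are given in electronic energy at ωB97M-V/def2-TZVP//B3LYP-D3(BJ)/def2-SVP in the gas phase and a barrier is counted from the separated molecules, unless something else is named. On that count the saddle point carries a 21.4 kcal/mol barrier at ωB97M-V/def2-TZVP//B3LYP-D3(BJ)/def2-SVP in the gas phase, in electronic energy, above the separated molecules.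

Does that number stay put once the bare electronic energy gives way to other kinds of energy? Zero-point energy is the vibrational energy that a molecule keeps even in its lowest state. With that term the calculation gives a 23.6 kcal/mol barrier at ωB97M-V/def2-TZVP//B3LYP-D3(BJ)/def2-SVP in the gas phase, in electronic energy with zero-point energy, above the separated molecules. Enthalpy is the next kind, and it brings a 22.6 kcal/mol barrier at ωB97M-V/def2-TZVP//B3LYP-D3(BJ)/def2-SVP in the gas phase, in enthalpy, above the separated molecules.

What does free energy do to the figure? The calculation finds a 37.6 kcal/mol barrier at ωB97M-V/def2-TZVP//B3LYP-D3(BJ)/def2-SVP in the gas phase, in free energy (harmonic, 1 atm), above the separated molecules. Another treatment of the low modes brings a 38.2 kcal/mol barrier at ωB97M-V/def2-TZVP//B3LYP-D3(BJ)/def2-SVP in the gas phase, in free energy (low modes after Grimme, 1 atm), above the separated molecules. The standard state is the remaining choice: the harmonic treatment comes to a 35.7 kcal/mol barrier at ωB97M-V/def2-TZVP//B3LYP-D3(BJ)/def2-SVP in the gas phase, in free energy (harmonic, 1 M), above the separated molecules, and the treatment of low modes comes to a 36.3 kcal/mol barrier at ωB97M-V/def2-TZVP//B3LYP-D3(BJ)/def2-SVP in the gas phase, in free energy (low modes after Grimme, 1 M), above the separated molecules.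

Every barrier so far is counted from the separated molecules. The two partners also form a complex, the minimum at the reactant end of the path. What does the climb look like from there? Counted from that complex, the saddle point has a 26.0 kcal/mol barrier at ωB97M-V/def2-TZVP//B3LYP-D3(BJ)/def2-SVP in the gas phase, in electronic energy, above the complex of the two partners. The same starting point yields a 31.1 kcal/mol barrier at ωB97M-V/def2-TZVP//B3LYP-D3(BJ)/def2-SVP in the gas phase, in free energy (harmonic, 1 atm), above the complex of the two partners.

How far apart do the two zeros lie? Counted from the complex of the two partners the barrier in electronic energy at B3LYP-D3(BJ)/def2-SVP in the gas phase is 6.6 kcal/mol higher than counted from the separated molecules. The depth of the complex is no sharp number here: in a double-zeta basis close partners borrow each other's basis functions, and that lowers both the complex and the transition state by a few kcal/mol against the separated molecules.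

Where does the step lead? The path has a reaction energy of -22.8 kcal/mol at B3LYP-D3(BJ)/def2-SVP in the gas phase, in electronic energy, between the minima at the two ends of the path. The step shows a reaction energy of -24.8 kcal/mol at ωB97M-V/def2-TZVP//B3LYP-D3(BJ)/def2-SVP in the gas phase, in electronic energy, between the minima at the two ends of the path.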